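Which groups sit on the reacting atoms of `C[C@H:4](c1ncco1)/[CH:8]=[CH:7]\[CH:2]=[CH2:9]>>C/[C:4](c1ncco1)=[CH:8]\[CH:7]=[CH:2]/[CH3:9]`? C4 is a saturated carbon with four different substituents: a methyl group, the hydrogen H4, an oxazole ring joined through its carbon between oxygen and nitrogen, and C8, one end of a chain of four carbons. That chain runs C8, C7, C2, C9 and holds two double bonds, C8-C7 and C2-C9, linked by the single bond C7-C2. C8, C7 and C2 each carry one hydrogen, and C9 is a methylene end with two. C4 and C2 are drawn on the same side of the C8-C7 double bond. The step drawn here, read from left to right, is a [1,5]-sigmatropic hydrogen shift.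

Which bonds to hydrogen change? In `[CH2:9]=[CH:2]/[CH:7]=[CH:8]\[C@H:4](C)c1ncco1`, H4 stands on C4, at one end of a run of five carbons, and C9 stands at the other end. H4-C4 breaks and H4-C9 forms in the same step.

What becomes of the carbon chain? C4-C8 rises to a double bond, and C8-C7 drops to a single bond. C7-C2 rises to a double bond, and C2-C9 drops to a single bond. The five-membered ring is drawn alike on both sides.

What does each end bear in `[CH3:9]/[CH:2]=[CH:7]\[CH:8]=[C:4](/C)c1ncco1`? C4 has lost its hydrogen and is no longer a stereocentre: it bears the methyl group and the oxazole ring on its new double bond, with that methyl group and C7 drawn on the same side. C9 now is a methyl group, and it stands on the same side of the new C7-C2 double bond as C8.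

Gas phase, electronic energies, barriers from the reactant at its lowest located minimum; the geometries come from B3LYP-D3(BJ)/def2-SVP. 31.8 kcal/mol at B3LYP-D3(BJ)/def2-SVP, 36.8 kcal/mol at ωB97M-V/def2-TZVP: this step's barrier moves by +5.0 kcal/mol between the two. The 502 steps of its class computed alike show +3.3 kcal/mol in the median for that change, eight of ten between +0.8 kcal/mol and +4.5 kcal/mol: this step lies over the upper end of that span. For a next step of this class computed alike: add the class's median to the barrier at B3LYP-D3(BJ)/def2-SVP and allow for 2.5 kcal/mol: so near the sum came to the barrier at ωB97M-V/def2-TZVP in eight of ten or more of these steps. This step's own sum, 35.1 kcal/mol, misses its barrier at ωB97M-V/def2-TZVP by 1.7 kcal/mol: within the allowance.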